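The forecaster could see the drawn structures, the bonds that change, the method and the medium. It could see no energy, no distance and no bond order from the calculation. The starting material is `C=[C:9]([O:2][C:6](=C)C)[NH2:1]`. In it O2 links two alkene carbons. C9 carries the amino nitrogen N1 and a terminal methylene group. C6 carries a methyl group and a methylene group of its own. The products are `C=[C:6](C)[NH2:1]` and `C=[C:9]=[O:2]`. Reading one side against the other, the amino group moves from one carbon to the other: C6-N1 forms, C6-O2 breaks and C9-N1 breaks. The four reacting atoms N1, C9, O2 and C6 make up a ring of four at the transition state.

The forecaster reasoned that moving a nitrogen across so tight a ring would be geometrically and electronically costly. It thought that the groups should help somewhat. The methyl group on C6 was expected to steady the positive character that would build there as O2 leaves. The nitrogen lone pair was expected to feed into that same carbon as the new bond grows. Even so, the forecaster judged that a heteroatom shift through so tight a ring should cost more than a simple pericyclic shift through a roomier ring, and it guessed its barrier on that footing.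

On geometry, the forecaster pictured the nitrogen roughly midway between its two carbons. It expected the old bond to C9 to be stretched only moderately, since that bond should start out short through conjugation. It expected the new bond to C6 to be the longer of the two, since bond making at a carbon still parting from its oxygen should trail somewhat. The forecaster thought that all three bonds would be partly changed at the top, so it guessed a central transition state.

Now to the optimised saddle point, taking the new bond as the starting point. The geometry has C6-N1 at 1.81 Å at the transition state, against C6-N1 at 1.40 Å at the product end of the path. The blind forecast of 1.95 Å for C6-N1 at the transition state was 0.14 Å too long, which counts as a hit.

The bond to the departing oxygen comes next. The same structure shows C6-O2 at 1.82 Å, where the starting material has C6-O2 at 1.39 Å at the reactant end of the path.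

Then the old bond from nitrogen to C9. It stands as C9-N1 at 1.39 Å and as C9-N1 at 1.47 Å at the transition state. On this distance, the forecast of 1.75 Å for C9-N1 was 0.28 Å too long.

How far has each bond come when counted in bond order? A word on conventions is needed here: charges are IAO charges and bond orders are Wiberg bond orders in the IAO basis, at B3LYP-D3(BJ)/def2-SVP. By that count, C6-N1 has covered 50% of the way to its product bond order at the transition state, and C6-O2 has covered 52% of the way to its product bond order. For the third bond, C9-N1 has covered 18% of the way to its product bond order. The same contrast appears in the raw values, where the bond order of C6-O2 at the transition state, 0.47, is smaller than that of C9-N1, 0.93. The bond from C9 to oxygen is found as C9-O2 with a bond order of 1.23 at the transition state. The vibration that carries the molecule over the top has a single imaginary frequency of 662i cm-1, and within it C6-N1 makes up 54% of the stretching of the three forming and breaking bonds in the imaginary mode, while C9-N1 makes up 4% of the stretching of the three forming and breaking bonds in the imaginary mode. Over the whole set, the three forming and breaking bonds have made 40% of their change in bond order on average at the transition state. As to where on the path the saddle point lies, the blind forecast that the transition state would be central holds: this is a central transition state.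

What remains is the cost of the step. For the energies, what follows is electronic energy at ωB97M-V/def2-TZVP on geometries from B3LYP-D3(BJ)/def2-SVP in the gas phase wherever nothing else is named, with each barrier counted from the minimum at the reactant end of the path. Between starting material and the two fragments the calculation gives a reaction energy in electronic energy between the minima at the two ends of the path at ωB97M-V/def2-TZVP//B3LYP-D3(BJ)/def2-SVP in the gas phase that comes to 4.9 kcal/mol. The climb to the four-membered ring is a barrier in electronic energy above the minimum at the reactant end of the path at ωB97M-V/def2-TZVP//B3LYP-D3(BJ)/def2-SVP in the gas phase that comes to 56.7 kcal/mol. The blind forecast of 44.0 kcal/mol for the barrier in electronic energy above the minimum at the reactant end of the path at ωB97M-V/def2-TZVP//B3LYP-D3(BJ)/def2-SVP in the gas phase was 12.7 kcal/mol too low.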